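`CCC(=O)[C@H:7]1[CH2:8][C:6](C(F)(F)F)=[N:3]1>>CCC(=O)/[CH:7]=[N:3]/[C:6](C(F)(F)F)=[CH2:8]`

`Fc1ccccc1[C@@H:7]1[CH2:8][C:6](C(F)(F)F)=[N:3]1>>Fc1ccccc1/[CH:7]=[N:3]/[C:6](C(F)(F)F)=[CH2:8]`

Read from left to right, both reactions drawn here are of one class: each is a four-electron ring opening of a 1-azetine.

Same in both: a four-membered ring made of C7, C8, C6 and N3. C6 and N3 are joined by a double bond, C6 carries a trifluoromethyl group, C8 is a methylene carbon, and C7 carries one hydrogen plus the group that varies. Neutral molecules, one reactant each, so this is a plain ring opening. The bond that breaks is C8-C7, and no bond forms between atoms that started out unbonded. N3-C7 rises to a double bond, C8-C6 rises to a double bond, and C6-N3 drops to a single bond.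

The one change between the members is the group on C7, so it stands directly on a ring atom that loses a bond. In the propanoyl member, that group is bonded to C7 through its carbonyl carbon, which also carries an ethyl chain. In the 2-fluorophenyl member, it is a benzene ring bonded to C7 through one ring carbon, with fluorine on the neighbouring ring carbon.

Products: each is an open chain running C7, N3, C6, C8. C7 keeps its hydrogen and its group, and it is no longer a stereocentre. C6 keeps the trifluoromethyl group, and C8 ends the chain as a terminal methylene.

Both kinds of energy are computed on one set of geometries, optimised at B3LYP-D3(BJ)/def2-SVP, with the harmonic frequencies from there; a barrier means, for both members, the height above the reactant at its lowest located minimum; every barrier below is computed at B3LYP-D3(BJ)/def2-SVP in the gas phase; a gap is called only where it is larger than 1.0 kcal/mol; the free energies are for 298.15 K, each molecule taken as an ideal gas at 1 atm.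

The propanoyl member's barrier stands at 31.7 kcal/mol and the 2-fluorophenyl member's at 26.7 kcal/mol in electronic energy, a gap of 5.0 kcal/mol with the 2-fluorophenyl member as the lower.

In free energy the calculation gives 29.8 kcal/mol for the propanoyl member and 25.0 kcal/mol for the 2-fluorophenyl member, a gap of 4.8 kcal/mol with the 2-fluorophenyl member as the lower.

With the change of the kind of energy the propanoyl member's barrier moves by -1.9 kcal/mol and the 2-fluorophenyl member's by -1.7 kcal/mol; the 2-fluorophenyl member's barrier less the propanoyl member's makes a gap of -5.0 kcal/mol before the change and of -4.8 kcal/mol after, a move of 0.2 kcal/mol.

For the 399 pairs counted in this class, which 336 reactions make up, 1.6 kcal/mol is the median size of a barrier's move and 0.3 kcal/mol that of a gap's; eight of ten gaps move by 0.7 kcal/mol or less; counted over the 266 pairs whose gap is called in electronic energy: the same order in free energy in 251, the other order in none, too close to call in 15; this pair is among those counted.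

If a further pair of this class is in question, what the gap is in electronic energy serves as the estimate in free energy, and eight of ten stay within 0.7 kcal/mol of that; a barrier by itself moves by 1.6 kcal/mol in the median, at least twice as far as a gap (0.3 kcal/mol); how true the harmonic treatment is lies outside these numbers.

Worked on this pair: a move of 0.2 kcal/mol, within the allowance of 0.7 kcal/mol; the 2-fluorophenyl member has the lower barrier in electronic energy and in free energy alike: the order holds.

How often such an estimate holds was counted on some computed cases of the class; for further cases it may hold less often.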